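`Fc1ccc([CH2:3]/[CH:4]=[CH:5]\[CH:6]=[CH:10]/[CH:8]=[CH2:1])cc1>>Fc1ccc(/[CH:3]=[CH:4]/[CH:5]=[CH:6]\[CH:10]=[CH:8]/[CH3:1])cc1`

`COC(OC)[CH2:3]/[CH:4]=[CH:5]\[CH:6]=[CH:10]/[CH:8]=[CH2:1]>>COC(OC)/[CH:3]=[CH:4]/[CH:5]=[CH:6]\[CH:10]=[CH:8]/[CH3:1]`

Read from left to right, both reactions drawn here are of one class: each is a [1,7]-sigmatropic hydrogen shift.

The single change between the two structures is the group on C3: a 4-fluorophenyl group in the 4-fluorophenyl member, a dimethoxymethyl group in the dimethoxymethyl member. In the 4-fluorophenyl member, this group is a benzene ring joined to C3 at the ring carbon para to the fluorine. In the dimethoxymethyl member, it is a single carbon joined to C3 that carries two methoxy groups and one hydrogen. Each reactant is an open chain of seven carbon atoms, running C3, C4, C5, C6, C10, C8, C1. C3 is saturated and holds H3, and the double bonds C4-C5, C6-C10 and C8-C1 alternate with single bonds along the chain, which closes in a methylene end at C1. In both reactions, H3-C3 breaks and H3-C1 forms. C3-C4, C5-C6 and C10-C8 each rises to a double bond, and C4-C5, C6-C10 and C8-C1 each drops to a single bond. The changed group sits directly on C3, an atom that loses its bond to H3. Each product is a conjugated triene with the group on the alkene carbon C3 at one end of the chain and a methyl group, holding H3, at the other.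

A barrier means, for both members, the height above the reactant at its lowest located minimum; gaps of 1.0 kcal/mol or less are left uncalled; electronic energy and the gas phase apply to every barrier here; the energies at both levels rest on the geometries optimised at B3LYP-D3(BJ)/def2-SVP.

The barriers at B3LYP-D3(BJ)/def2-SVP are 18.2 kcal/mol for the 4-fluorophenyl member and 20.3 kcal/mol for the dimethoxymethyl member; between the two lies a gap of 2.1 kcal/mol, the 4-fluorophenyl member being the lower.

At B3LYP-D3(BJ)/def2-TZVP the calculation gives 20.4 kcal/mol for the 4-fluorophenyl member and 22.6 kcal/mol for the dimethoxymethyl member: the two lie 2.2 kcal/mol apart, and the 4-fluorophenyl member has the lower barrier.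

From B3LYP-D3(BJ)/def2-SVP to B3LYP-D3(BJ)/def2-TZVP the 4-fluorophenyl member's barrier moves by +2.2 kcal/mol and the dimethoxymethyl member's by +2.3 kcal/mol: the gap (the dimethoxymethyl member's barrier less the 4-fluorophenyl member's) goes from +2.1 kcal/mol to +2.2 kcal/mol and so moves by 0.1 kcal/mol.

Among 164 counted pairs that 66 reactions of the class form, by size, the median move is 2.1 kcal/mol for a barrier and 0.2 kcal/mol for a gap, and eight gaps of ten move by 0.4 kcal/mol or less; among the 102 pairs with a called gap at B3LYP-D3(BJ)/def2-SVP the order is the same at B3LYP-D3(BJ)/def2-TZVP for 89, the other way round for none and too close to call for 13; the count takes in this pair too.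

If a further pair of this class is in question, the gap at B3LYP-D3(BJ)/def2-TZVP is estimated as the gap at B3LYP-D3(BJ)/def2-SVP, plus or minus 0.4 kcal/mol in eight cases of ten; the barriers themselves move at least twice as far: 2.1 kcal/mol in the median against 0.2 kcal/mol; these numbers are on the change of level alone, not on how true either level is.

For this pair the gap's move is 0.1 kcal/mol: within the 0.4 kcal/mol that covers eight cases of ten; and the order stands: the lower barrier is the 4-fluorophenyl member's at B3LYP-D3(BJ)/def2-SVP and at B3LYP-D3(BJ)/def2-TZVP.

How often such an estimate holds was counted on some computed cases of the class; for further cases it may hold less often.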